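What correction does the barrier of this step carry, and what margin do I keep on a further step?

The ring of six reacting atoms in which the bonds change belongs to this reaction, `N#C[C:8]([CH:2]=[CH2:4])=[CH2:5].CO/[CH:9]=[CH:1]/C#N>>CO[C@@H:9]1[CH2:4][CH:2]=[C:8](C#N)[CH2:5][C@H:1]1C#N`, and runs C4, C2, C8, C5, C1, C9 at the exo saddle point. The step drawn here, read from left to right, is a Diels-Alder reaction.

The first molecule, `N#C[C:8]([CH:2]=[CH2:4])=[CH2:5]`, is a diene: a chain of four carbons running C5, C8, C2, C4, with a double bond at each end and a cyano group on C8. C5 and C4 are its two methylene ends. The second molecule, `CO/[CH:9]=[CH:1]/C#N`, is an alkene with a double bond between C9 and C1; C9 bears a methoxy group and one hydrogen, and C1 bears a cyano group and one hydrogen. Two bonds are new, each between an end of the diene and a carbon of the alkene: C4-C9 forms, and C5-C1 forms. In the same step C8-C5 drops to a single bond, C4-C2 drops to a single bond, C9-C1 drops to a single bond, and C2-C8 rises to a double bond. The product, `CO[C@@H:9]1[CH2:4][CH:2]=[C:8](C#N)[CH2:5][C@H:1]1C#N`, holds a new six-membered carbon ring: C4 and C5 are now ring methylene groups, C9 carries its methoxy group beside C1 with its cyano group, and the second cyano group stands on C8 at the ring's one double bond.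

In this class two molecules meet at the saddle point; level, geometries and harmonic frequencies: B3LYP-D3(BJ)/def2-SVP; ideal gases, 298.15 K, 1 atm each; barriers count from the separated molecules. Three terms lead from the electronic barrier to the free energy of activation: zero-point energy, thermal enthalpy, and minus the temperature times the entropy, each as a change. In free energy the barrier of this step reads 32.3 kcal/mol, in electronic energy 17.8 kcal/mol: they differ by the correction, +14.5 kcal/mol. At the saddle point the two partners travel and tumble as one body; the free motion that is lost shows in the entropy term, +13.8 kcal/mol by itself. In the 3,917 steps counted for this class the median correction is +15.0 kcal/mol, four in five from +14.2 kcal/mol to +15.8 kcal/mol; this step's correction lies inside that range. With only the electronic barrier of a further step in hand: add 15.0 kcal/mol, keep 0.8 kcal/mol as margin; at least four of five counted steps lay inside. This step's own sum, 32.8 kcal/mol, misses the computed 32.3 kcal/mol by 0.5 kcal/mol: inside the margin.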